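Let us put the reactant on the board, `C[N:6]([CH:2]=[CH2:5])[N:4](N)[CH3:1]`, and read what sits where. N6 carries a methyl group and the vinyl group made of C2 and C5. Its neighbour N4 carries an amino group and the methyl carbon C1, and H1 is one of the hydrogens on C1. So we have two nitrogens joined directly, with a third nitrogen hanging on N4. The products are `C/[N:6]=[CH:2]\[CH3:5]` and `N[N:4]=[CH2:1]`.

Comparing the two sides tells us what must happen. The bond C5-H1 forms. The bond C1-H1 breaks, and so N4-N6 breaks too. C1-N4 rises to a double bond, C2-N6 rises to a double bond, and C5-C2 drops to a single bond. Count the atoms involved, H1, C1, N4, N6, C2 and C5: the reacting atoms form a ring of six at the transition state.

What would one say from the drawing alone? The forecaster reasoned that the bond between the two nitrogens is weak through repulsion of the neighbouring lone pairs, and that the amino group on N4 should loosen it further. It reasoned that the lone pair on N4 should steady positive character growing at C1 as the hydrogen leaves. The forecaster thought that moving a hydrogen from carbon to carbon is the costly part, and that this should keep the barrier from being very low. Weighing these, it expected a barrier somewhat under that of an all-carbon relative. The weakest link was expected to stretch ahead of the hydrogen transfer. The forecaster pictured a single saddle with no intermediate, and it expected the saddle to sit near the middle of the bond changes.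

Now we walk the path. Two conventions before anything else: unless something else is named, an energy here is an electronic energy at B3LYP-D3(BJ)/def2-SVP in the gas phase, and a barrier is counted from the minimum at the reactant end of the path. Likewise, bond orders are Wiberg bond orders in the IAO basis and charges are IAO charges.

We stop where the nitrogens are separating and ask where H1 stands between its two carbons: at 50% of the stretch of the path in which the bonds change the electronic energy at B3LYP-D3(BJ)/def2-SVP in the gas phase is 32.4 kcal/mol above the minimum at the reactant end of the path, with C5-H1 at 2.01 Å (bond order 0.09), C1-H1 at 1.13 Å (0.84), N4-N6 at 2.14 Å (0.42).

Where along this stretch is the top? In the calculation, the transition state lies at 70% of the stretch of the path in which the bonds change. The climb to it comes out as a barrier of 34.5 kcal/mol in electronic energy above the minimum at the reactant end of the path at B3LYP-D3(BJ)/def2-SVP in the gas phase. On the same geometries, the second method gives a barrier of 43.7 kcal/mol in electronic energy above the minimum at the reactant end of the path at ωB97M-V/def2-TZVP//B3LYP-D3(BJ)/def2-SVP in the gas phase. On the height, the blind forecast of 30.0 kcal/mol for the barrier in electronic energy above the minimum at the reactant end of the path at B3LYP-D3(BJ)/def2-SVP in the gas phase lies 4.5 kcal/mol under the calculated value.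

Next we look at the two bonds to H1 as a pair. For them, along the path C1-H1 and C5-H1 change together. How does the nitrogen-nitrogen bond stand relative to that pair? As to the sequence, the blind forecast that N4-N6 would change before C1-H1 along the path holds: along the path N4-N6 changes before C1-H1.

The forecast that the transition state would be central holds: judged by how far the bond changes have come, the transition state is central.

Past the top, we want to see the hydrogen on its new carbon and the two fragments side by side, so we go to the product end: at 99% of the stretch of the path in which the bonds change the electronic energy at B3LYP-D3(BJ)/def2-SVP in the gas phase is 4.6 kcal/mol above the minimum at the reactant end of the path, with C5-H1 at 1.11 Å (bond order 0.88), C1-H1 at 1.94 Å (0.05), N4-N6 at 2.46 Å (0.03).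

One question remains, whether anything interrupts the walk between the two ends. Regarding the shape of the path, the blind forecast that the path would run in one stage holds: along the path the bonds change in one stage.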